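`C/[C:8]([C:6]#N)=[C:5](\C)[O:4]O`

On the carbon-carbon double bond of the reactant, C8 bears a methyl group and the cyano group of C6, and C5 bears a methyl group and the hydroperoxy group that begins at O4: `C/[C:8]([C:6]#N)=[C:5](\C)[O:4]O>>C[C:8]#[C:5]C.N#[C:6][O:4]O`. A class here gathers steps in which the same bonds change; in this step a carbon-oxygen bond forms, a carbon-carbon bond breaks, a carbon-oxygen bond breaks and a carbon-carbon double bond becomes a triple bond; its fellow members are steps that start from one molecule, from a public data set, recomputed here. Of a structure only the changing bonds, and which of them have an atom in common, decide on membership; 10 non-hydrogen atoms is the largest member's size. The reactant is one open-chain molecule, an alkene in which neither C5 nor C8 carries a hydrogen. As drawn, the two methyl groups stand on one side of the double bond and the cyano and hydroperoxy groups on the other, so C6 and O4 lie on the same side of C5-C8. C6 is a nitrile carbon, triple-bonded to nitrogen, with C8-C6 as its one link to the alkene. O4 is bonded to C5 and to the second oxygen, which carries the hydrogen. The cyano carbon passes from C8 to O4: O4-C6 forms, C8-C6 breaks and C5-O4 breaks. At the saddle point, C5, C8, C6 and O4 make up a ring of four atoms. One molecule gives two: the alkyne `C[C:8]#[C:5]C`, whose new triple bond C5-C8 joins two carbons that now each bear a methyl group alone, and `N#[C:6][O:4]O`, in which C6 now bears O4. The geometries come from B3LYP-D3(BJ)/def2-SVP; the barriers, electronic energies in the gas phase, count from the minimum at the reactant end of the path. 85.5 kcal/mol at B3LYP-D3(BJ)/def2-SVP, 89.3 kcal/mol at ωB97M-V/def2-TZVP: this step's barrier moves by +3.8 kcal/mol between the two. Its class, 87 steps computed alike, has a median of +0.3 kcal/mol for that change, with eight of ten from -4.0 kcal/mol to +4.1 kcal/mol: this step lies inside that span. In the median the class hardly moves, by +0.3 kcal/mol: what matters is the allowance; for a next step of this class computed alike, add the class's median to its barrier at B3LYP-D3(BJ)/def2-SVP and allow 4.3 kcal/mol either way for the barrier at ωB97M-V/def2-TZVP: it held in eight of ten or more of these steps. This step's own barriers, 85.5 kcal/mol at B3LYP-D3(BJ)/def2-SVP and 89.3 kcal/mol at ωB97M-V/def2-TZVP, differ by 3.8 kcal/mol; once the median is added the distance is 3.5 kcal/mol (the sum: 85.8 kcal/mol): within the allowance. The 87 steps counted include this step.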